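`C[CH:1](C)[C@:3](C)(N)[CH2:2][OH:6]`

A methyl group and an amino group sit on C3, two methyl groups on C1 and the hydroxyl oxygen O6 on C2, as drawn in `C[CH:1](C)[C@:3](C)(N)[CH2:2][OH:6]>>C[CH:1](C)[CH2:2][C@:3](C)(N)[OH:6]`. In this step, as in every member of its class, a carbon-carbon bond forms, a carbon-oxygen bond forms, a carbon-carbon bond breaks and a carbon-oxygen bond breaks; the members are steps that start from one molecule, all from two public data sets and recomputed here. For the class it counts which bonds change and which of them share an atom, nothing else in the molecule; no member has more than 10 non-hydrogen atoms.

What is the reactant? It is one open-chain molecule, a primary amine and a primary alcohol at once. C3 bears no hydrogen: its four neighbours are C1, C2, the methyl carbon and the amino nitrogen. C1 is the methine carbon of an isopropyl group, with one hydrogen, and C2 is a methylene carbon, with two.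

Which bonds change, and between which atoms? The isopropyl carbon C1 changes partner: C3-C1 breaks and C1-C2 forms. The oxygen O6 changes partner the other way round: C2-O6 breaks and C3-O6 forms. At the saddle point, C1, C2, C3 and O6 make up a ring of four atoms.

What is new in the product? In `C[CH:1](C)[CH2:2][C@:3](C)(N)[OH:6]` the methylene carbon C2 links C1 to C3, which makes an isobutyl group on C3, and C3 bears O6 as a hydroxyl group beside the amino group.

On geometries from B3LYP-D3(BJ)/def2-SVP throughout: electronic energies in the gas phase, with barriers from the minimum at the reactant end of the path. The barrier of this step: 90.6 kcal/mol at B3LYP-D3(BJ)/def2-SVP; 93.3 kcal/mol at ωB97M-V/def2-TZVP; the move, +2.7 kcal/mol. Among the 95 steps of its class computed alike the median move is +4.9 kcal/mol; between +1.5 kcal/mol and +8.1 kcal/mol lie eight of ten: this step lies inside that span. The barrier at ωB97M-V/def2-TZVP of a next step computed alike is estimated by its barrier at B3LYP-D3(BJ)/def2-SVP with the class's median added, give or take 3.4 kcal/mol: of the steps counted, eight of ten or more bear that out. This step's own barriers, 90.6 kcal/mol at B3LYP-D3(BJ)/def2-SVP and 93.3 kcal/mol at ωB97M-V/def2-TZVP, differ by 2.7 kcal/mol; with the median added the sum reads 95.5 kcal/mol and misses by 2.2 kcal/mol: within the allowance. This step is one of the 95 steps counted.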